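`[CH:8]#[N+:2][O-:4].C[C:6](C)=[CH:3]c1ccccc1`

Notes to self, cycloaddition saddle point at several levels.

The ring in which the bonds change is made of five atoms at the saddle point: C8, N2 and O4 from one partner, C3 and C6 from the other. The whole step is `[CH:8]#[N+:2][O-:4].C[C:6](C)=[CH:3]c1ccccc1>>C[C:6]1(C)[CH:8]=[N:2][O:4][C@H:3]1c1ccccc1`. The three-atom partner is `[CH:8]#[N+:2][O-:4]`, drawn with a triple bond between C8 and N2, a positive formal charge on N2 and a negative one on O4. The alkene is `C[C:6](C)=[CH:3]c1ccccc1`; C6 carries the two methyl groups and C3 carries the phenyl ring and one hydrogen. The product is `C[C:6]1(C)[CH:8]=[N:2][O:4][C@H:3]1c1ccccc1`.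

Reading the drawings: two bonds form. C8-C6 forms at the carbon end of the three-atom partner, and O4-C3 forms at its oxygen end. C6-C3 drops to a single bond. C8-N2 is a triple bond in the reactant and a double bond in the product. In the product the dimethyl carbon sits next to the ring's imine carbon, and the phenyl-bearing carbon is bonded to oxygen and is a stereocentre.

Bookkeeping on method, so I keep it straight when I come back to this. The saddle point and the minima on both sides were optimised at B3LYP-D3(BJ)/def2-SVP in the gas phase. Every other level here is a single point on those structures. Convention for the energies: what follows is electronic energy at B3LYP-D3(BJ)/def2-SVP in the gas phase wherever nothing else is named, with each barrier counted from the separated molecules.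

Questions I want answered. How far does the barrier of this one saddle point differ when the level is changed and the structures are kept? Which way does each change go? What does the reaction energy look like at the same levels?

Shifts, starting with the level that keeps the functional's name and changes the basis set: going from B3LYP-D3(BJ)/def2-SVP to B3LYP-D3(BJ)/6-31G(d)//B3LYP-D3(BJ)/def2-SVP, in electronic energy in the gas phase, lowers the barrier, counted from the separated molecules, by 1.8 kcal/mol. Then the levels with other names, one at a time. For the Minnesota one, going from B3LYP-D3(BJ)/def2-SVP to M06-2X/def2-TZVP//B3LYP-D3(BJ)/def2-SVP, in electronic energy in the gas phase, raises the barrier, counted from the separated molecules, by 7.8 kcal/mol. Next in the same basis set, going from B3LYP-D3(BJ)/def2-SVP to PBE0-D3(BJ)/def2-TZVP//B3LYP-D3(BJ)/def2-SVP, in electronic energy in the gas phase, raises the barrier, counted from the separated molecules, by 2.3 kcal/mol. For the remaining level, going from B3LYP-D3(BJ)/def2-SVP to ωB97X-D/6-311+G(d,p)//B3LYP-D3(BJ)/def2-SVP, in electronic energy in the gas phase, raises the barrier, counted from the separated molecules, by 5.0 kcal/mol.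

Now the barriers themselves, same order of levels: keeping the structures of the saddle point and of the minima on both sides as B3LYP-D3(BJ)/def2-SVP gave them, the barrier in electronic energy above the separated molecules in the gas phase is 12.9 kcal/mol at B3LYP-D3(BJ)/def2-SVP, 11.0 kcal/mol at B3LYP-D3(BJ)/6-31G(d), 20.6 kcal/mol at M06-2X/def2-TZVP, 15.2 kcal/mol at PBE0-D3(BJ)/def2-TZVP and 17.9 kcal/mol at ωB97X-D/6-311+G(d,p).

Reaction energies, kept apart from the barriers. The geometry's own level yields a reaction energy of -40.5 kcal/mol in electronic energy between the separate, relaxed molecules of the two sides at B3LYP-D3(BJ)/def2-SVP in the gas phase. With the other basis set there is a reaction energy of -44.9 kcal/mol in electronic energy between the separate, relaxed molecules of the two sides at B3LYP-D3(BJ)/6-31G(d)//B3LYP-D3(BJ)/def2-SVP in the gas phase. The next single point comes out as a reaction energy of -44.1 kcal/mol in electronic energy between the separate, relaxed molecules of the two sides at M06-2X/def2-TZVP//B3LYP-D3(BJ)/def2-SVP in the gas phase. After that stands a reaction energy of -44.3 kcal/mol in electronic energy between the separate, relaxed molecules of the two sides at PBE0-D3(BJ)/def2-TZVP//B3LYP-D3(BJ)/def2-SVP in the gas phase. The list closes with a reaction energy of -45.6 kcal/mol in electronic energy between the separate, relaxed molecules of the two sides at ωB97X-D/6-311+G(d,p)//B3LYP-D3(BJ)/def2-SVP in the gas phase.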